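`C[C:4]([CH3:3])=[C:1](C)[N-:10][N+:5]#[C:9]c1ccc([N+](=O)[O-])cc1`

On the left, C9 carries a para-nitrophenyl ring, two methyl groups sit on C4, one of them being C3 with its hydrogen H3, and a third methyl group sits on C1. The step as drawn is `C[C:4]([CH3:3])=[C:1](C)[N-:10][N+:5]#[C:9]c1ccc([N+](=O)[O-])cc1>>C[C:4](=[CH2:3])/[C:1](C)=[N:10]\[N:5]=[CH:9]\c1ccc([N+](=O)[O-])cc1`. As drawn, from left to right, this step is a [1,6] shift of hydrogen from a methyl group, cis to the dipole on the far carbon of the vinyl group, to the nitrile carbon of an N-vinyl nitrile imine, giving an azine. This shift is one of two rival steps of this nitrile imine, and this calculation does not show it to beat the other, ring closure to a 4H-pyrazole. The left-hand molecule is a nitrile imine: N5 bears a formal plus charge, N10 a formal minus charge, and N5-C9 is drawn as a triple bond. N10 is attached to C1, one end of the carbon-carbon double bond C4-C1. The right-hand molecule is an azine with no formal charge on N5 or N10. At one end of it, C9 carries the former H3 beside the aryl ring; at the other end, C1 carries a methyl group and an isopropenyl group made up of C4, C3 and the second methyl group of C4. The new bond on the product side is H3-C9, which puts a hydrogen on a carbon that has none on the left. The bond that is gone is H3-C3, which leaves C3 as a methylene end with two hydrogens. In the drawing, C3-C4 rises to a double bond. C4-C1 drops to a single bond. C1-N10 rises to a double bond. N5-C9 ends up as a double bond. The class is one in which one molecule becomes another; a reaction energy here is the product side's energy less the reactant side's, taken between the reactant and the product, each at its lowest located minimum; a single level serves throughout, B3LYP-D3(BJ)/def2-SVP in the gas phase, for geometries and harmonic frequencies too; free energies are for ideal gases at 298.15 K, each species at 1 atm; the entropy term of a correction is minus that temperature times the change of entropy, so a loss of entropy gives it a plus sign. The correction of this step is +2.1 kcal/mol: its reaction energy is -20.5 kcal/mol in electronic energy and -18.4 kcal/mol in free energy. By itself the entropy term is +1.8 kcal/mol: no molecule is gained or lost, so almost none of the free motion becomes vibration, or vibration free motion; beside the entropy term stands +0.3 kcal/mol of zero-point energy and thermal enthalpy. Over 17,607 computed steps of every class in which one molecule becomes another (up to 26 non-hydrogen atoms), the corrections have their median at +0.1 kcal/mol; -1.6 kcal/mol to +3.1 kcal/mol holds four in five; for any such step of a class not counted here the rule by the count of molecules lets the electronic reaction energy stand as the estimate; margin 3.0 kcal/mol. In this class by itself 99 steps are counted: a median correction of +1.4 kcal/mol, with four in five from +0.6 kcal/mol to +2.5 kcal/mol; this step lies inside that range. Knowing the class sharpens the estimate: add 1.4 kcal/mol to the electronic reaction energy of a further step to reach the one in free energy, margin 1.1 kcal/mol, that range's farthest reach from its median, which covers at least four in five of the counted steps; a margin here is on the correction alone, not on the reaction energy's own accuracy; a class whose margin is over half of its median (1.1 kcal/mol on 1.4 kcal/mol) settles the correction's sign in four cases of five and leaves its size between +0.6 kcal/mol and +2.5 kcal/mol: the sign carries over, the amount does not. On this step the rule by the count of molecules adds nothing: -20.5 kcal/mol against -18.4 kcal/mol computed, 2.1 kcal/mol apart, inside the count's margin of 3.0 kcal/mol. By the class's median, -20.5 kcal/mol plus 1.4 kcal/mol, the estimate for this step is -19.1 kcal/mol: a gap of 0.7 kcal/mol to the computed -18.4 kcal/mol, inside the class's margin of 1.1 kcal/mol; the nearer estimate is the class's. This step's electronic reaction energy is better taken from ωB97M-V/def2-TZVP, which on the same geometries gives -29.9 kcal/mol.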